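`C[N:6]([C:9](c1ccc([N+](=O)[O-])cc1)=[O:8])[SiH:3](C)C`

Si3-O8 has to be made and Si3-N6 has to be broken in the reaction drawn as `C[N:6]([C:9](c1ccc([N+](=O)[O-])cc1)=[O:8])[SiH:3](C)C>>C/[N:6]=[C:9](\c1ccc([N+](=O)[O-])cc1)[O:8][SiH:3](C)C`. As drawn, from left to right, this step is a 1,3-shift of a silyl group from nitrogen to oxygen. The reactant is an amide whose nitrogen, N6, carries three groups: a methyl group, the carbonyl carbon C9 and the silicon Si3. Besides N6, Si3 bears one hydrogen and two methyl groups, and it keeps all three through the step, so the one bond that it exchanges is the bond to nitrogen. C9 is double-bonded to O8, single-bonded to N6 and attached to a benzene ring. That ring carries a nitro group para to C9, and none of the bonds of the ring or of the nitro group changes. O8 in the reactant is bonded to C9 alone and has no bond to Si3. The atoms N6, C9 and O8 form a chain, with Si3 attached at its nitrogen end. Two further changes go with the exchange at silicon: N6-C9 rises to a double bond, and C9-O8 drops to a single bond. The reacting atoms carry no formal charge on either side; the only formal charges are those of the nitro group. The product, `C/[N:6]=[C:9](/[O:8][SiH:3](C)C)c1ccc([N+](=O)[O-])cc1`, is a silyl imidate, and what is new in it is the Si3-O8 bond and the N6-C9 double bond: N6 now bears C9 and its methyl group, and O8 links C9 to Si3. Geometries from B3LYP-D3(BJ)/def2-SVP; on them electronic energies in the gas phase, barriers from the reactant at its lowest located minimum. From B3LYP/def2-SVP to B3LYP-D3(BJ)/def2-SVP this step's barrier goes from 14.3 kcal/mol to 15.1 kcal/mol: by +0.8 kcal/mol. For that change the class's median is +1.0 kcal/mol over 92 steps computed alike; eight of ten lie between +0.5 kcal/mol and +1.4 kcal/mol; this step lies inside that span. The barrier at B3LYP/def2-SVP with the class's median added came within 0.5 kcal/mol of the barrier at B3LYP-D3(BJ)/def2-SVP in eight of ten or more of these steps: allow for as much on a next step of the class. This step's own sum, 15.3 kcal/mol, misses its barrier at B3LYP-D3(BJ)/def2-SVP by 0.2 kcal/mol: within the allowance; with nothing added the two barriers lie 0.8 kcal/mol apart; this step is one of the 92 steps counted.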